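How do the bonds change when these two partners meet, and how high is the barrier for that step?

The ring of atoms in which the bonds change is the place to begin, and the drawn reaction shows where to look: `C[C:3](C)=[S+:8][O-:6].C[C:7]#[C:4]c1ncco1>>C[C:3]1(C)[S:8][O:6][C:4](c2ncco2)=[C:7]1C`. At the saddle point the reacting atoms form a ring of five atoms, and the labels name them: C3, S8 and O6 of the one partner, C4 and C7 of the alkyne.

Take the left partner as drawn. C3 carries two methyl groups and a double bond to S8. S8 bears a formal positive charge, and O6, bonded to S8, bears a formal negative charge. So the chain of C3, S8 and O6 has two ends, C3 and O6.

Now the alkyne. C7 carries a methyl group, and C4 carries the oxazole ring, attached through the ring carbon that stands between the ring nitrogen and the ring oxygen. A triple bond joins C7 and C4.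

Then read the product. C3 is bonded to C7, and O6 is bonded to C4. Two bonds form in this step: C3-C7 and O6-C4. The carbon end of the chain meets the alkyne carbon with the methyl group, and the oxygen end meets the alkyne carbon with the oxazole ring. C3-S8 drops to a single bond, and C7-C4 drops to a double bond. S8-O6 is drawn as a single bond on both sides, and the formal charges on S8 and O6 are gone from the product. The product holds a five-membered ring of C3, S8, O6, C4 and C7, with two methyl groups on C3, one methyl group on C7 and the oxazole ring on C4. The oxazole ring itself is drawn unchanged.

Each number in a solvent rests on single points at the gas-phase geometries, in electronic energy at B3LYP-D3(BJ)/def2-SVP, and is set against the gas phase; the barrier is counted from the complex of the two partners; up to 0.5 kcal/mol counts as about the same. For closing this ring, the calculation gives a barrier of 25.2 kcal/mol in the gas phase. Acetonitrile lowers the barrier by 0.2 kcal/mol in the conductor-like model and leaves it unchanged to the tenth of a kcal/mol in SMD: both count as about the same as in the gas phase. Toluene leaves the barrier unchanged to the tenth of a kcal/mol in the conductor-like model and raises it by 0.6 kcal/mol in SMD: the first counts as about the same as in the gas phase. In the conductor-like model the barrier comes out about the same in acetonitrile and in toluene: 0.2 kcal/mol apart. The charges are IAO charges. The labelled atoms are C3, the carbon bearing the methyl groups, with S8 and O6 of the one partner and C4 and C7 of the alkyne, and at them C3-C7 and O6-C4 form while C3-S8 drops to a single bond and C7-C4 drops to a double bond. At the transition state the labelled atoms bear 0.39 e less charge, signs aside, than at the reactant end of the path. Take the 7,221 steps computed alike whose labelled atoms bear over 0.10 e less charge, signs aside, at the transition state: in every 100 of them acetonitrile in the conductor-like model lowers the barrier in 31, leaves it about the same in 37 and raises it in 32; this step is among the 37 with about the same barrier; in SMD acetonitrile leaves this step's barrier about the same.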